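The quinone `O=C1[CH:3]=[CH:1]C(=O)C(F)=C1` is a six-membered ring with two carbonyl groups and two ring double bonds. One double bond carries the fluorine atom; the other, C3-C1, carries only hydrogen, and each of its carbons sits next to a carbonyl carbon. The second molecule, the peracid `C[C:9](=[O:4])[O:7][OH:8]`, holds a chain that runs from the carbonyl oxygen O4 through C9 and O7 to the outer oxygen O8, which bears H8. With labels the step is written `O=C1C=C(F)C(=O)[CH:1]=[CH:3]1.C[C:9](=[O:4])[O:7][OH:8]>>O=C1C=C(F)C(=O)[C@@H:1]2[C@H:3]1[O:8]2.C[C:9]([OH:4])=[O:7]`.

The products show what has to happen. O8 ends up bridging C1 and C3, so C3-O8 forms and C1-O8 forms, and a three-membered ring is fused onto the six-membered one in `O=C1C(F)=CC(=O)[C@@H:3]2[O:8][C@H:1]12`. C3-C1 drops to a single bond. On the peracid side O8-O7 breaks and O8-H8 breaks, while H8-O4 forms. In the drawn acid `C[C:9](=[O:7])[OH:4]` the roles of the two oxygens on C9 are exchanged: O7-C9 rises to a double bond and C9-O4 drops to a single bond. The fluorinated double bond and both ring carbonyl groups are drawn unchanged.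

The saddle point and the minima on both sides were optimised at B3LYP-D3(BJ)/def2-SVP; every other level named below is a single point on those geometries. How high is the barrier at the level of the geometry, and what does each further level give for it? One convention is needed for the energies: unless something else is named, an energy here is an electronic energy at B3LYP-D3(BJ)/def2-SVP in the gas phase, and a barrier is counted from the separated molecules.

For the transfer of O8 to the unsubstituted double bond, the barrier in electronic energy above the separated molecules in the gas phase, always with the saddle point and the minima on both sides as optimised at B3LYP-D3(BJ)/def2-SVP, comes to 17.7 kcal/mol at B3LYP-D3(BJ)/def2-SVP, 17.1 kcal/mol at B3LYP-D3(BJ)/6-31G(d), 34.3 kcal/mol at M06-2X/def2-TZVP, 29.9 kcal/mol at ωB97M-V/def2-TZVP and 27.4 kcal/mol at ωB97X-D/6-311+G(d,p).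

The reaction energies are taken in the same order of levels. The geometry's own level yields a reaction energy in electronic energy between the separate, relaxed molecules of the two sides at B3LYP-D3(BJ)/def2-SVP in the gas phase that comes to -40.3 kcal/mol. With the other basis set the calculation finds a reaction energy in electronic energy between the separate, relaxed molecules of the two sides at B3LYP-D3(BJ)/6-31G(d)//B3LYP-D3(BJ)/def2-SVP in the gas phase that comes to -38.6 kcal/mol. Next comes a reaction energy in electronic energy between the separate, relaxed molecules of the two sides at M06-2X/def2-TZVP//B3LYP-D3(BJ)/def2-SVP in the gas phase that comes to -46.9 kcal/mol. The two remaining single points give a reaction energy in electronic energy between the separate, relaxed molecules of the two sides at ωB97M-V/def2-TZVP//B3LYP-D3(BJ)/def2-SVP in the gas phase that comes to -43.7 kcal/mol and a reaction energy in electronic energy between the separate, relaxed molecules of the two sides at ωB97X-D/6-311+G(d,p)//B3LYP-D3(BJ)/def2-SVP in the gas phase that comes to -45.8 kcal/mol.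

How far does the barrier of each level lie from that of the geometry's own level? In electronic energy in the gas phase, the change from B3LYP-D3(BJ)/def2-SVP to B3LYP-D3(BJ)/6-31G(d)//B3LYP-D3(BJ)/def2-SVP moves the barrier, counted from the separated molecules, by 0.6 kcal/mol, which counts as about the same. In electronic energy in the gas phase, the change from B3LYP-D3(BJ)/def2-SVP to M06-2X/def2-TZVP//B3LYP-D3(BJ)/def2-SVP raises the barrier, counted from the separated molecules, by 16.6 kcal/mol. In electronic energy in the gas phase, the change from B3LYP-D3(BJ)/def2-SVP to ωB97M-V/def2-TZVP//B3LYP-D3(BJ)/def2-SVP raises the barrier, counted from the separated molecules, by 12.3 kcal/mol. In electronic energy in the gas phase, the change from B3LYP-D3(BJ)/def2-SVP to ωB97X-D/6-311+G(d,p)//B3LYP-D3(BJ)/def2-SVP raises the barrier, counted from the separated molecules, by 9.7 kcal/mol.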